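Which bonds change in `C[Si](C)(C)C/[CH:4]=[CH:2]/[CH2:1][O:5][C:6]#[N:7]>>C[Si](C)(C)C[C@@H:4]([CH:2]=[CH2:1])[N:7]=[C:6]=[O:5]`, and what barrier does the calculation give for this step?

The bond N7-C4 has to be made and the bond O5-C1 has to be broken. The step drawn here, read from left to right, is a [3,3]-sigmatropic rearrangement of an allylic cyanate or thiocyanate to an isocyanate or isothiocyanate.

The reactant is an open chain with no ring. C1 is a methylene carbon that bears two hydrogens and O5, and O5 carries the cyano group, in which C6 is triple-bonded to N7. C1 is joined by a single bond to C2, and C2 is joined by a double bond to C4. C2 and C4 each bear one hydrogen. C4 also bears a methylene group that links it to a silicon atom with three methyl groups. This trimethylsilylmethyl substituent contains no bond that changes in the step.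

On the three-carbon stretch, C1-C2 rises to a double bond and C2-C4 drops to a single bond. On the other side, C6-O5 rises to a double bond and N7-C6 drops from a triple to a double bond. At the saddle point the reacting atoms C1, C2, C4, N7, C6 and O5 form a ring of six atoms.

The product `[CH2:1]=[CH:2][C@H:4](C[Si](C)(C)C)[N:7]=[C:6]=[O:5]` has no ring either. Its new bond joins C4 to the isocyanate nitrogen N7, and C4 now bears that nitrogen, a vinyl group, the trimethylsilylmethyl substituent and one hydrogen, as a stereocentre of defined configuration. O5 is now the terminal oxygen of the isocyanate, and C1 is the methylene end of the vinyl group.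

Gas phase, electronic energies, barriers from the reactant at its lowest located minimum; the geometries come from B3LYP-D3(BJ)/def2-SVP. -0.6 kcal/mol: by so much this step's barrier moves from B3LYP/def2-SVP, 15.2 kcal/mol, to B3LYP-D3(BJ)/def2-SVP, 14.6 kcal/mol. Eight of ten of the 165 steps of its class computed alike show a move between -2.7 kcal/mol and -0.8 kcal/mol, with a median of -1.8 kcal/mol: this step lies over the upper end of that span. The barrier at B3LYP/def2-SVP with the class's median added came within 1.0 kcal/mol of the barrier at B3LYP-D3(BJ)/def2-SVP in eight of ten or more of these steps: allow for as much on a next step of the class. Tried on this step: 13.4 kcal/mol expected, 14.6 kcal/mol found at B3LYP-D3(BJ)/def2-SVP: off by 1.2 kcal/mol, outside the allowance.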